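`CC(C)(C(F)(F)F)[C:3]#[CH:8].C[BH:6]C>>CC(C)(C(F)(F)F)/[CH:3]=[CH:8]/[B:6](C)C`

`CC(C)(F)[C:3]#[CH:8].C[BH:6]C>>CC(C)(F)/[CH:3]=[CH:8]/[B:6](C)C`

One class holds both reactions shown: taken from left to right as drawn, either one is a hydroboration of an alkyne by a free monomeric borane, boron and hydrogen adding to one side over four centres.

The same borane stands on the left of both reactions: B6 carries two methyl groups and H6. Beside it stands a terminal alkyne, with C3 and C8 joined by a triple bond and C8 at the open end, bearing its own hydrogen. C3 is bonded to a saturated carbon that carries two methyl groups. On the right of each reaction stands a single molecule, an alkenylborane. The right-hand side has two bonds that the left-hand side lacks: C8-B6 and C3-H6. B6-H6 is gone, and C8-C3, a triple bond on the left, is drawn as a double bond on the right. The two members part at one group, on that saturated carbon next to C3. In the trifluoromethyl member its third substituent is a trifluoromethyl group; in the fluoro member it is a single fluorine atom. This group is bonded to neither C3 nor C8: it stands one carbon away from C3 and two carbons away from C8, in the same place on the left-hand and the right-hand side.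

The structures of reactants and products were optimised once, at B3LYP-D3(BJ)/def2-SVP, and their harmonic frequencies come from that level too; the level B3LYP-D3(BJ)/def2-SVP and the gas phase are common to the four reaction energies; right-hand side less left-hand side, taken between the separate, relaxed molecules of the two sides: that is either member's reaction energy; two reaction energies within 1.0 kcal/mol of each other are too close to call; otherwise the more negative one is named as the lower; the conditions behind a free energy are an ideal gas at 1 atm for each molecule, and 298.15 K; where two molecules become one, the free motion of two is traded for vibration in one, and the entropy so lost puts the reaction energy in free energy above the electronic one.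

In electronic energy the trifluoromethyl member shows a reaction energy of -55.7 kcal/mol, the fluoro member one of -57.5 kcal/mol; the difference comes to 1.8 kcal/mol, and the lower value belongs to the fluoro member.

For the reaction energy in free energy the calculation returns -40.0 kcal/mol for the trifluoromethyl member and -42.3 kcal/mol for the fluoro member; the fluoro member's reaction energy is the lower of the two, by 2.3 kcal/mol.

The difference, the fluoro member's reaction energy less the trifluoromethyl member's, is what a formal exchange would cost or give: the fluoro member's reaction forwards together with the trifluoromethyl member's backwards.

The step from electronic energy to free energy changes the reaction energy of the trifluoromethyl member by +15.7 kcal/mol and that of the fluoro member by +15.2 kcal/mol; the difference was -1.8 kcal/mol and becomes -2.3 kcal/mol: a change of 0.5 kcal/mol.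

Within the class (75 counted pairs from 50 reactions), one reaction energy shifts by 15.7 kcal/mol and a pair's difference by 0.5 kcal/mol (median sizes); in eight pairs out of ten the difference changes by 0.8 kcal/mol at most; a lower member can be named in electronic energy in 50 pairs: in free energy the same member is lower in 47, the other in none, and the call is too close in 3; that count includes this pair.

In the case of one more pair from this class, estimate the difference in free energy by the one in electronic energy; eight times out of ten the two lie within 0.8 kcal/mol; the ranking is kept in 47 of 50 ranked pairs; for a single reaction energy the median shift is 15.7 kcal/mol, two times the difference's 0.5 kcal/mol or more; agreement between the two settings is counted; the accuracy of the harmonic treatment is a separate matter.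

Held against that rule, this pair's difference changes by 0.5 kcal/mol, within the rule's 0.8 kcal/mol; in electronic energy as in free energy, the lower reaction energy belongs to the fluoro member.

How often such an estimate holds was counted on some computed cases of the class; for further cases it may hold less often.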